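Which bonds have to be made in `Cl[C:4]#[N+:6][O-:1].C[C:7](C)=[CH:2]c1ccccc1>>C[C:7]1(C)[O:1][N:6]=[C:4](Cl)[C@@H:2]1c1ccccc1`? Two of them, C4-C2 and O1-C7. And which have to be broken outright? None: you will find no bond on the left that is simply gone on the right. C4-N6 drops to a double bond, and C2-C7 drops to a single bond. O1-N6 is drawn as a single bond on both sides of the arrow.

Now take the partners one at a time. The left-hand partner is `[O-:1][N+:6]#[C:4]Cl`. What do you see in it? A chain of three atoms, O1, N6 and C4, with the formal negative charge on O1, the formal positive charge on N6 and a chlorine on C4. The right-hand partner is `C[C:7](C)=[CH:2]c1ccccc1`. Its double bond joins C2 and C7; C7 carries two methyl groups, and C2 carries one hydrogen and the phenyl ring.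

Which end goes to which? Read the product, `C[C:7]1(C)[O:1][N:6]=[C:4](Cl)[C@@H:2]1c1ccccc1`. O1 is bonded to C7, the carbon with the two methyl groups, and C4 is bonded to C2, the carbon with the phenyl ring. So the two ends of the three-atom chain are tied to the two ends of the double bond, and a new ring closes. How many atoms does it hold? Five as drawn: O1, N6, C4, C2 and C7. The product is drawn with no formal charges, and N6 is now a neutral nitrogen. The chlorine stays on C4, both methyl groups stay on C7, and the phenyl ring stays on C2. You will also see that C2 now carries four different groups, and the product is drawn with a defined configuration there.

At the saddle point the reacting atoms form a ring of five atoms. So how high is the barrier to reach it?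

Energies are electronic, at B3LYP-D3(BJ)/def2-SVP; the barrier is counted from the complex of the two partners; each number in a solvent rests on single points at the gas-phase geometries and is set against the gas phase; 0.5 kcal/mol or less counts as about the same. The calculation gives a barrier of 11.6 kcal/mol in the gas phase for this step. For acetonitrile, the conductor-like model raises the barrier by 0.2 kcal/mol; SMD lowers it by 0.2 kcal/mol: both count as about the same as in the gas phase. For toluene, the conductor-like model raises the barrier by 0.1 kcal/mol; SMD leaves it unchanged to the tenth of a kcal/mol: both count as about the same as in the gas phase. Between the two solvents in the conductor-like model the barrier differs by 0.1 kcal/mol, which counts as about the same. By charge is meant the IAO charge. The labelled atoms are O1, N6 and C4 of the left-hand partner and C2 and C7 of the right-hand partner: C4-C2 and O1-C7 form, C4-N6 drops to a double bond, C2-C7 drops to a single bond, and O1-N6 is drawn single throughout. Signs aside, the labelled atoms bear 0.16 e less charge at the transition state than at the reactant end of the path. Of every 100 steps computed alike whose labelled atoms bear over 0.10 e less charge, signs aside, at the transition state, acetonitrile in the conductor-like model lowers the barrier in 31, leaves it about the same in 36 and raises it in 33: this step is one of the 36 with about the same barrier; in SMD acetonitrile leaves this step's barrier about the same.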